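Let us begin with what we have on the board: `n1n(c2ccccc2c1-c1oc(COC[C:3]#[CH:8])cc1)Cc1ccccc1.[N-:9]=[N+:6]=[N:5]c1ccc(cc1)OC>>c1(ccc(OC)cc1)-[n:5]1[n:6][n:9][c:3]([cH:8]1)COCc1ccc(o1)-c1nn(c2ccccc12)Cc1ccccc1`. In the substrate, C8 carries the hydrogen of the terminal alkyne, and C3 carries the methylene group of an ether chain. That chain runs to a furan, and the furan bears a benzyl-substituted indazole. In the anisyl azide, N5 is bonded to the ring, N6 is the central nitrogen and N9 is the terminal one. Between the two sides, C8-N5 and C3-N9 form. The product carries a five-membered ring of three nitrogens and two carbons. Read left to right, the step is a cycloaddition of an azide to a terminal alkyne that gives the 1,4-triazole.

Now we take up the forecaster's reasoning. The forecaster saw the drawings, the changing bonds, the method and the questions, but no number. The forecaster judged the alkyne to be essentially unactivated, because its ether-bearing methylene group would withdraw only weakly. The forecaster reasoned that the furan and indazole units would be too remote to affect it. The forecaster expected the methoxy group to change the barrier little, since these additions should depend mostly on the energy needed to bend the azide and the alkyne. A barrier like that of a simple aryl azide and a simple propargyl ether was therefore expected. The forecaster also pictured the flexible substrate lying against the anisyl ring, and it expected this contact to bring the value down somewhat. For the geometry, the forecaster reasoned that C3 would be the more hindered carbon because it carries the substituent. It expected C3-N9 to be slightly longer than C8-N5. It also expected C8 to approach N5 more closely.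

We turn to the calculation. OrbMol v2 (a neural network potential) yielded both energies and geometries. The potential was built to copy ωB97M-V/def2-TZVPD. Energies and geometries both include a correction from a small network trained on similar steps at the potential's target DFT level. The scale is gas-phase electronic energy, from the isolated molecules.

How high is the climb? We write down a barrier that comes to 13.1 kcal/mol. The blind guess of 18.0 kcal/mol for the barrier turned out 4.9 kcal/mol too high. For the whole step, the board gets a -81.0 kcal/mol reaction energy between the separated, relaxed molecules of the two sides. The barrier comes from a single starting conformer.

Now a word on terms: GFN2-xTB gave both the charges and the Wiberg bond orders. At the transition state we have C8-N5 with a bond order of 0.25 at the saddle and C3-N9 with a bond order of 0.28. Within the alkyne and the azide we have C8-C3 with a bond order of 2.57, N5-N6 with a bond order of 1.44 and N6-N9 with a bond order of 2.07.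

What about the distances? In the product we have C8-N5 of length 1.35 Å at the product end and a C3-N9 distance of 1.36 Å at the product end of the path. The saddle point shows C8-N5 measuring 2.13 Å. The guess of 2.13 Å for C8-N5 was right to the printed digit. Beside it on the board goes a C3-N9 distance of 2.14 Å at the saddle point. The guess of 2.20 Å for C3-N9 ended up 0.06 Å too long.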